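Which bonds change in the step `CCC/[C:7](C)=[S+:5]/[O-:2].FC(F)(F)[C:8]#[CH:6]>>CCC[C@@:7]1(C)[S:5][O:2][CH:6]=[C:8]1C(F)(F)F`, and how high is its barrier?

The ring in which the bonds change holds five reacting atoms at the saddle point: C7, S5, O2, C6 and C8. Three of them come from `CCC/[C:7](C)=[S+:5]/[O-:2]`, where C7 carries a propyl group and a methyl group and is doubly bonded to S5, and S5 in turn carries O2. As drawn, S5 bears a formal positive charge and O2 a formal negative one. The other two come from `[CH:6]#[C:8]C(F)(F)F`, where C8 and C6 are joined by a carbon-carbon triple bond; C8 carries the trifluoromethyl group and C6 carries the terminal hydrogen. The chain of three atoms has C7 and O2 as its outer atoms, and these are the atoms that must reach the alkyne.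

Now read the product `CCC[C@@:7]1(C)[S:5][O:2][CH:6]=[C:8]1C(F)(F)F`. Its ring runs from C7 to S5, on to O2, on to C6, on to C8 and back to C7. Two bonds form in the same step. The new bond C7-C8 joins the carbon with the propyl and methyl groups to the carbon with the trifluoromethyl group, and the new bond O2-C6 joins the oxygen to the carbon with the hydrogen. C7-S5 drops to a single bond. C8-C6 drops to a double bond, which stands inside the ring of the product. The hydrogen on C6 and the trifluoromethyl group on C8 stay on those atoms. As drawn, the product bears no formal charge on S5 or O2. C7 now carries four different groups, the propyl group, the methyl group, S5 and C8, and the drawn structure gives it one configuration.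

Each number in a solvent rests on single points at the gas-phase geometries, in electronic energy at B3LYP-D3(BJ)/def2-SVP, and is set against the gas phase; the barrier is counted from the complex of the two partners; up to 0.5 kcal/mol counts as about the same. The calculation finds for this step a barrier of 18.1 kcal/mol in the gas phase. In the conductor-like model acetonitrile raises the barrier by 0.8 kcal/mol and toluene raises it by 0.5 kcal/mol: the second counts as about the same as in the gas phase. In SMD acetonitrile raises the barrier by 0.4 kcal/mol and toluene raises it by 0.2 kcal/mol: both count as about the same as in the gas phase. The conductor-like model and SMD lie within 0.5 kcal/mol of each other in the barrier, for each solvent. Charges are IAO charges. The labelled atoms are C7, S5 and O2 of `CCC/[C:7](C)=[S+:5]/[O-:2]`, with C8 and C6 of `[CH:6]#[C:8]C(F)(F)F`: C7-C8 and O2-C6 form, C7-S5 drops to a single bond, and C8-C6 drops to a double bond. At the transition state the labelled atoms bear 0.39 e less charge, signs aside, than at the reactant end of the path. Take 100 steps computed alike whose labelled atoms bear over 0.10 e less charge, signs aside, at the transition state: acetonitrile in the conductor-like model lowers the barrier in 31 of them, leaves it about the same in 36 and raises it in 33; this step is among the 33 with the higher barrier; in SMD acetonitrile leaves this step's barrier about the same. Oxidised sulfur needs a larger basis than def2-SVP. This step's gas-phase barrier is better taken from ωB97M-V/def2-TZVP, which on the same geometries gives 25.4 kcal/mol.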